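Exam question: trace the step `COC[C:1]([C-:7](C#N)[N+:8](C)=[CH2:4])=[O:9]>>COC[C:1]1=[C:7](C#N)[N:8](C)[CH2:4][O:9]1` from its structures to its barrier.

What does it cost to join O9 to C4, and where on the path does the top of that climb lie?

The step drawn here, read from left to right, is a ring closure of an acyl azomethine ylide to a 4-oxazoline.

Start with the reactant. C4 is a methylene end, doubly bonded to N8, and N8 carries a methyl group and the formal positive charge. N8 is joined to C7, which carries the cyano group and the formal negative charge. C7 is joined to C1, which bears the methoxymethyl group and is doubly bonded to O9. A bond between O9 and C4 therefore closes a ring of five atoms: C1, C7, N8, C4 and O9. The formal charges are gone in the product. As drawn, C4-O9 forms and no bond breaks. N8-C4 drops to a single bond, C1-O9 drops to a single bond, and C7-C1 rises to a double bond.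

What happens to the charges at the two ends of the new bond? The charges are IAO charges and the bond orders are of Wiberg's kind, in the IAO basis, at B3LYP-D3(BJ)/def2-SVP. The calculation assigns C4 with a charge of -0.19 e at the reactant end of the path and O9 with a charge of -0.47 e. Next to these stand C4 with a charge of -0.02 e at the transition state and O9 with a charge of -0.45 e.

How long is the new bond at the saddle point, and how far have the drawn changes gone? The optimised structure has a C4-O9 distance of 2.04 Å, against a C4-O9 distance of 1.46 Å at the product end of the path. Its bond orders include C4-O9 with a bond order of 0.36 at the transition state. The three remaining bonds stand as C7-C1 with a bond order of 1.36, N8-C4 with a bond order of 1.45 and C1-O9 with a bond order of 1.44. C4-O9 stands at 33% of its change in bond order. This is an early transition state. The path runs in one stage.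

How high is the climb? Energies are given in free energy (harmonic, 1 M) at ωB97M-V/def2-TZVP//B3LYP-D3(BJ)/def2-SVP in the gas phase, unless something else is named, and a barrier is counted from the minimum at the reactant end of the path. For this ring closure the calculation arrives at a barrier in free energy (harmonic, 1 M) above the minimum at the reactant end of the path at ωB97M-V/def2-TZVP//B3LYP-D3(BJ)/def2-SVP in the gas phase that comes to 7.3 kcal/mol.

Does a polar continuum change that picture? Going from the gas phase to the SMD (solvation model based on density) continuum model of acetonitrile at B3LYP-D3(BJ)/def2-SVP, in electronic energy, moves the barrier, counted from the reactant at its lowest located minimum, by 0.4 kcal/mol, which counts as about the same.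

Where does the step end? The ring closure comes out with a reaction energy of -7.9 kcal/mol in free energy (harmonic, 1 M) between the minima at the two ends of the path at ωB97M-V/def2-TZVP//B3LYP-D3(BJ)/def2-SVP in the gas phase.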